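`c1coc([C:7]([CH2:4][CH2:9][CH:1]=[CH2:5])=[CH2:8])n1`

Six atoms carry everything here, so I trace them: C8, C7, C4, C9, C1, C5. I start from `c1coc([C:7]([CH2:4][CH2:9][CH:1]=[CH2:5])=[CH2:8])n1`. C7 bears the oxazole ring and a methylene end, C8. From C7 the chain runs through C4 and C9 to the vinyl group, C1 and C5.

Now I close the loop. C5-C8 forms. C9-C4 breaks. C7-C8 drops to a single bond, and C4-C7 rises to a double bond. C5-C1 drops to a single bond, and C1-C9 rises to a double bond. At the saddle point the reacting atoms form a ring of six atoms, and its shape is a chair.

I write down what comes out: `c1coc([C:7](=[CH2:4])[CH2:8][CH2:5][CH:1]=[CH2:9])n1`. Without the labels this is `C=CCCC(=C)c1ncco1`, the very molecule I began with. Only the labels have changed places.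

Two things are open. How high is the saddle point above the reactant? And what number does each level of theory give for it, on the same set of optimised structures?

I fix the convention before any energy: barriers are counted from the reactant at its lowest located minimum; unless something else is named they are given in electronic energy, in the gas phase, at B3LYP-D3(BJ)/def2-SVP. The geometries come from that level too. There the chair saddle point has a barrier of 28.3 kcal/mol in electronic energy above the reactant at its lowest located minimum at B3LYP-D3(BJ)/def2-SVP in the gas phase. For the two sides I find a reaction energy in electronic energy between the separate, relaxed molecules of the two sides at B3LYP-D3(BJ)/def2-SVP in the gas phase that comes to 0.0 kcal/mol.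

Next I keep the structures and change only the basis set. As single points, going from B3LYP-D3(BJ)/def2-SVP to B3LYP-D3(BJ)/6-31G(d)//B3LYP-D3(BJ)/def2-SVP, in electronic energy in the gas phase, lowers the barrier, counted from the reactant at its lowest located minimum, by 1.1 kcal/mol. The result is a barrier of 27.2 kcal/mol in electronic energy above the reactant at its lowest located minimum at B3LYP-D3(BJ)/6-31G(d)//B3LYP-D3(BJ)/def2-SVP in the gas phase.

I move on to the next level by name. Here going from B3LYP-D3(BJ)/def2-SVP to ωB97X-D/6-311+G(d,p)//B3LYP-D3(BJ)/def2-SVP, in electronic energy in the gas phase, raises the barrier, counted from the reactant at its lowest located minimum, by 3.8 kcal/mol. The computed value is a barrier of 32.1 kcal/mol in electronic energy above the reactant at its lowest located minimum at ωB97X-D/6-311+G(d,p)//B3LYP-D3(BJ)/def2-SVP in the gas phase.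

One level remains. For it, going from B3LYP-D3(BJ)/def2-SVP to ωB97M-V/def2-TZVP//B3LYP-D3(BJ)/def2-SVP, in electronic energy in the gas phase, raises the barrier, counted from the reactant at its lowest located minimum, by 6.0 kcal/mol. I close with a barrier of 34.3 kcal/mol in electronic energy above the reactant at its lowest located minimum at ωB97M-V/def2-TZVP//B3LYP-D3(BJ)/def2-SVP in the gas phase.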